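`N#C[C:2]#[N+:1][O-:8].CC(C)/[CH:9]=[CH:6]/[N+](=O)[O-]`

Start with what is drawn on the reacting atoms. C2 carries a cyano group and is triply bonded to N1. N1 bears a formal positive charge and is bonded to O8, which bears a formal negative charge. That makes `N#C[C:2]#[N+:1][O-:8]` a nitrile oxide with the cyano group directly on its reacting carbon, and nothing else is attached to this chain of three atoms.

The partner, `CC(C)/[CH:9]=[CH:6]/[N+](=O)[O-]`, is an alkene drawn as the (E) isomer. C9 and C6 are the two carbons of its double bond, and each bears one hydrogen. C9 carries an isopropyl group and C6 a nitro group, so each reacting carbon of the alkene has one group attached directly.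

Set the two molecules side by side and the ends of the chain pair up with the ends of the double bond. In this step, C2-C9 forms, joining the cyano-bearing carbon to the isopropyl-bearing carbon, and O8-C6 forms, joining the oxygen to the nitro-bearing carbon. C2-N1 drops from a triple to a double bond, and C9-C6 drops to a single bond.

The product, `CC(C)[C@H:9]1[C:2](C#N)=[N:1][O:8][C@@H:6]1[N+](=O)[O-]`, holds a ring of five atoms, running C2, N1, O8, C6, C9 and back to C2. The cyano group stays on C2, at the carbon end of the ring's double bond. The nitro group stays on C6, the ring carbon attached to oxygen, and the isopropyl group stays on C9, between C2 and C6. C6 and C9 each keep one hydrogen and are drawn as stereocentres. The formal charges on N1 and O8 are gone, and the nitro group keeps its own.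

For this reaction's class there is a card, counted over 37 reactions that we computed ourselves; as drawn, each is a 1,3-dipolar cycloaddition of a nitrile oxide to an alkene, and each has a path that joins its two ends; all of them pair a nitrile oxide with an (E)-1,2-disubstituted alkene, come from parent structures in which the group on the nitrile oxide's carbon and the (E) group on the beta carbon of the nitroalkene are varied, and have 13 to 16 non-hydrogen atoms in all. Energies are electronic energies at ωB97M-V/def2-TZVP//B3LYP-D3(BJ)/def2-SVP in the gas phase; a barrier counts from the separated molecules. The card's median barrier is 11.5 kcal/mol, and eight of ten of its barriers lie between 8.7 kcal/mol and 14.1 kcal/mol. With each member left out in turn, the median of the others misses its barrier by 1.8 kcal/mol on the mean and comes within two kcal/mol for 65% of them. This reaction's own estimate, made without it, is 11.5 kcal/mol. Computed for this reaction itself, the barrier is 13.4 kcal/mol. That lies inside the span of the card's middle eight tenths. The estimate missed by 1.9 kcal/mol, too low; that is about as large as the card's mean error of 1.8 kcal/mol. At the saddle point, for C2-C9 eight of ten of the card's reactions have 2.10 Å to 2.23 Å, the card estimates 2.19 Å, and the calculation gives 2.15 Å; for O8-C6 eight of ten of the card's reactions have 2.22 Å to 2.42 Å, the card estimates 2.31 Å, and the calculation gives 2.34 Å. The saddle point is early, judged by how far the bond changes have come.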